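The groups on and next to the reacting atoms can be read directly from the drawing of the reaction, `CC[C:6](CC)([CH2:2]C(=O)C(F)(F)F)[Se@:5](C)=[O:4]>>CC[C:6](CC)=[CH:2]C(=O)C(F)(F)F.C[Se:5][OH:4]`.

As drawn, from left to right, this step is a selenoxide syn elimination.

The reactant `CC[C:6](CC)([CH2:2]C(=O)C(F)(F)F)[Se@:5](C)=[O:4]` is one molecule built around the carbon C6, which carries two ethyl groups, the selenium atom Se5 and the methylene carbon C2. Se5 carries a methyl group and the doubly bonded oxygen O4, and the drawing gives it a defined configuration. C2 carries two hydrogens, one of them named H2, and the carbonyl carbon of a ketone whose other substituent is a trifluoromethyl group. Counting along the bonds from O4, the path to H2 runs through Se5, C6 and C2.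

In this one step a single molecule gives two. The bond H2-O4 forms, while H2-C2 and C6-Se5 break, Se5-O4 drops to a single bond, and C2-C6 rises to a double bond. One product is `CC[C:6](=[CH:2]C(=O)C(F)(F)F)CC`, whose new double bond stands directly next to the ketone carbonyl: C6 now bears the two ethyl groups and the double bond, and C2 bears one hydrogen and the carbonyl carbon. The other product is `C[Se:5][OH:4]`, in which Se5 bears the methyl group and O4, and O4 bears the former H2.

Electronic energies in the gas phase, barriers from the reactant at its lowest located minimum; both levels on geometries from B3LYP-D3(BJ)/def2-SVP.

Between B3LYP-D3(BJ)/def2-SVP and ωB97M-V/def2-TZVP this step's barrier moves by +4.6 kcal/mol: from 8.8 kcal/mol to 13.4 kcal/mol.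

In its class the 151 steps computed alike have a median move of +7.8 kcal/mol; the middle eight tenths reach from +6.2 kcal/mol to +9.4 kcal/mol: this step lies under the lower end of that span.

On a next step computed alike the B3LYP-D3(BJ)/def2-SVP barrier and the class's median together estimate the barrier that ωB97M-V/def2-TZVP would give, allowance 1.6 kcal/mol: it held in eight of ten or more of these steps.

With nothing added this step's barriers at B3LYP-D3(BJ)/def2-SVP and at ωB97M-V/def2-TZVP lie 4.6 kcal/mol apart; the class's median added gives a sum of 16.6 kcal/mol, 3.2 kcal/mol away: outside the allowance.

This step is one of the 151 steps counted.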